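What happens to this molecule, bond by bond, when it comes apart, and how high is the barrier of that step?

Take the drawing, and look at which groups sit on the atoms that change: `CC[C@@:8]1(c2cccc(C#N)c2)[CH2:1][C:6](=O)[O:2]1>>CC[C:8](c1cccc(C#N)c1)=[CH2:1].O=[C:6]=[O:2]`.

As drawn, from left to right, this step is a loss of carbon dioxide from a beta-lactone ([2+2] cycloreversion to an alkene).

The reactant `CC[C@@:8]1(c2cccc(C#N)c2)[CH2:1][C:6](=O)[O:2]1` is a four-membered ring made of C8, C1, C6 and O2. C8 is a stereocentre, as the drawing marks it, and outside the ring it bears an ethyl group and a phenyl ring with a cyano group meta to C8. C1, next to it, is a methylene carbon with two hydrogens. C6 is the carbonyl carbon, with its doubly bonded oxygen outside the ring, and O2 is the ester oxygen that links C6 to C8.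

Now the changes. Two bonds break: C1-C6 is lost, and C8-O2 is lost. These two are opposite sides of the ring, and they share no atom. Each of them joins one atom of the coming alkene to one atom of the coming carbon dioxide: C1 and C8 belong to the first, C6 and O2 to the second. Of the two ring bonds that remain, C1-C8 rises to a double bond, and O2-C6 rises to a double bond. Two molecules stand on the right: the alkene `[CH2:1]=[C:8](CC)c1cccc(C#N)c1`, with C1 as its methylene end, and carbon dioxide `O=[C:6]=[O:2]`, with C6 as its central carbon. In the alkene, C8 is a stereocentre no longer.

A solvent model enters by single points alone, on the geometries optimised in the gas phase; as its zero a barrier has the reactant at its lowest located minimum; every barrier here is an electronic energy at B3LYP-D3(BJ)/def2-SVP. This step's barrier stands at 33.9 kcal/mol in the gas phase and at 29.2 kcal/mol in a conductor-like polarizable continuum model of acetonitrile, and the shift is -4.7 kcal/mol. In the class as counted, 172 steps, a median shift of -4.1 kcal/mol is found, and a span of -6.8 kcal/mol to -0.6 kcal/mol for eight of ten; this step is one of the counted; it lies within that span. Turning to a further step of this class, its barrier in the gas phase less 4.1 kcal/mol stands for the one in the conductor-like model of acetonitrile; the margin on that is 3.5 kcal/mol, the farthest that the span runs from its median; the margin speaks of the shift alone and leaves open whether the continuum model is right; at 3.5 kcal/mol the margin is over half of the median's 4.1 kcal/mol: the rule says which way the barrier shifts rather than how far. With this step's own numbers the rule reads 33.9 kcal/mol less 4.1 kcal/mol, or 29.8 kcal/mol, while the conductor-like model of acetonitrile gives 29.2 kcal/mol; the gap, 0.6 kcal/mol, lies inside the margin; without the 4.1 kcal/mol of the rule the gap is 4.7 kcal/mol.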